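`CCC[N-:7]/[N+:1](C)=[N:5]/C.[CH:4]#[CH:6]>>CCC[N:7]1[N:1](C)[N:5](C)[CH:4]=[CH:6]1`

`C/[N:5]=[N+:1](\C)[N-:7]C(=O)C(F)(F)F.[CH:4]#[CH:6]>>C[N:5]1[N:1](C)[N:7](C(=O)C(F)(F)F)[CH:6]=[CH:4]1`

The two reactions drawn here belong to one class: read from left to right, each is a 1,3-dipolar cycloaddition of an azimine to an alkyne.

In the propyl member and the trifluoroacetyl member alike, the azimine is a chain of three nitrogen atoms, N5, N1 and N7, and its partner is acetylene, with C4 and C6 joined by a triple bond. The central atom N1 carries a methyl group and a formal positive charge. The terminal atom N5 also carries a methyl group and is joined to N1 by a double bond. The other terminal atom, N7, carries a formal negative charge and is joined to N1 by a single bond. Two new bonds form in each reaction: N5-C4 and N7-C6. No bond breaks as drawn. N5-N1 drops to a single bond, and C4-C6 goes from triple to double. The one group that differs stands on N7, an atom that receives a new bond. The propyl member has a straight chain of three carbon atoms there, bound through its methylene end; the trifluoroacetyl member has a carbonyl carbon bound to N7 and bearing a trifluoromethyl group. Each product is a neutral ring of five atoms, N5, N1, N7, C6 and C4, with a double bond between C4 and C6 and methyl groups on N5 and N1.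

All barriers here are electronic energies in the gas phase; both levels use one set of geometries, optimised at B3LYP-D3(BJ)/def2-SVP; two barriers that lie 1.0 kcal/mol or less apart count as too close to call; the two barriers have the same kind of zero: the separated molecules. The propyl member comes to a barrier of 14.1 kcal/mol at B3LYP-D3(BJ)/def2-SVP, the trifluoroacetyl member to one of 6.5 kcal/mol; between the two lies a gap of 7.6 kcal/mol, the trifluoroacetyl member being the lower. At ωB97M-V/def2-TZVP the barrier is 18.3 kcal/mol for the propyl member and 12.3 kcal/mol for the trifluoroacetyl member; the gap is 6.0 kcal/mol, and the lower barrier is the trifluoroacetyl member's. The propyl member's barrier moves by +4.2 kcal/mol from B3LYP-D3(BJ)/def2-SVP to ωB97M-V/def2-TZVP, the trifluoroacetyl member's by +5.8 kcal/mol; the gap between the two, counted as the trifluoroacetyl member's barrier less the propyl member's, changes from -7.6 kcal/mol to -6.0 kcal/mol, by 1.6 kcal/mol. With 354 pairs of 297 reactions of this class counted, the sizes of the moves have these medians: 6.0 kcal/mol for a barrier, 0.5 kcal/mol for a gap; for eight of ten gaps the move is 1.6 kcal/mol or less; 213 of the pairs have a gap that is called at B3LYP-D3(BJ)/def2-SVP: at ωB97M-V/def2-TZVP the order is kept in 187 of these, turned round in 1 and too close to call in 25; the class's count takes in this pair too. With a further pair of the class in view, the gap at B3LYP-D3(BJ)/def2-SVP stands for the gap at ωB97M-V/def2-TZVP, give or take 1.6 kcal/mol in eight cases of ten; against a gap's 0.5 kcal/mol, a barrier's own median move is 6.0 kcal/mol: twice as much or more; these numbers leave aside how near either level comes to the truth. With 1.6 kcal/mol, the move of this pair's gap lies within the allowance of 1.6 kcal/mol; the trifluoroacetyl member has the lower barrier at B3LYP-D3(BJ)/def2-SVP and at ωB97M-V/def2-TZVP alike: the order holds.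

How often such an estimate holds was counted on some computed cases of the class; for further cases it may hold less often.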